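`CC(C)(C)O[C@@H:9](C)/[CH:1]=[CH:2]\[CH:3]=[CH2:4]`

I start with the bonds. H9-C9 breaks and H9-C4 forms. That is all the making and breaking there is in `CC(C)(C)O[C@@H:9](C)/[CH:1]=[CH:2]\[CH:3]=[CH2:4]>>CC(C)(C)O/[C:9](C)=[CH:1]\[CH:2]=[CH:3]/[CH3:4]`. One hydrogen leaves one end of a five-carbon chain and arrives at the other end.

Now the chain itself. C9 carries a methyl group, the tert-butoxy oxygen and H9. C9 is joined to C1. Then come C2, C3 and C4, and C4 is a terminal methylene end. In `[CH2:4]=[CH:3]/[CH:2]=[CH:1]\[C@H:9](C)OC(C)(C)C` the double bonds are drawn at C1-C2 and C3-C4. In `[CH3:4]/[CH:3]=[CH:2]\[CH:1]=[C:9](\C)OC(C)(C)C` they are drawn at C9-C1 and C2-C3.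

I go through them one by one. C9-C1 rises to a double bond. C1-C2 drops to a single bond. C2-C3 rises to a double bond. C3-C4 drops to a single bond. C4 ends as a methyl group that holds the former H9. C9 keeps its oxygen and its methyl group.

That settles the step. What is open? How high is the saddle point? From which minimum do I count it? What does each level of theory make of the same geometries?

I need a convention before any energy: the level is ωB97M-V/def2-TZVP//B3LYP-D3(BJ)/def2-SVP in the gas phase and the energies are given in electronic energy, unless something else is named; a barrier is counted from the reactant at its lowest located minimum.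

With that fixed, the calculation finds a barrier in electronic energy above the reactant at its lowest located minimum at ωB97M-V/def2-TZVP//B3LYP-D3(BJ)/def2-SVP in the gas phase that comes to 40.1 kcal/mol.

Next, the starting point of the count. The path from the saddle point ends in a minimum of its own on the reactant side. Counted from there, the same saddle point has a barrier in electronic energy above the minimum at the reactant end of the path at ωB97M-V/def2-TZVP//B3LYP-D3(BJ)/def2-SVP in the gas phase that comes to 33.3 kcal/mol.

Now the levels, side by side: keeping the structures of the saddle point and of the minima on both sides as B3LYP-D3(BJ)/def2-SVP gave them, the barrier in electronic energy above the reactant at its lowest located minimum in the gas phase is 34.9 kcal/mol at B3LYP-D3(BJ)/def2-SVP, 39.2 kcal/mol at M06-2X/6-311+G(d,p), 32.7 kcal/mol at PBE0-D3(BJ)/def2-SVP and 40.1 kcal/mol at ωB97M-V/def2-TZVP.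

I take the shifts against the level of the geometry one at a time. In electronic energy in the gas phase, the change from B3LYP-D3(BJ)/def2-SVP to M06-2X/6-311+G(d,p)//B3LYP-D3(BJ)/def2-SVP raises the barrier, counted from the reactant at its lowest located minimum, by 4.3 kcal/mol. In electronic energy in the gas phase, the change from B3LYP-D3(BJ)/def2-SVP to PBE0-D3(BJ)/def2-SVP//B3LYP-D3(BJ)/def2-SVP lowers the barrier, counted from the reactant at its lowest located minimum, by 2.2 kcal/mol.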